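`COC(OC)[n:5]1[n:4][c:8](-c2ccccc2)[o:2][c:7]1=O`

Look at the labels on C8-O2 and N5-C7 in `COC(OC)[n:5]1[n:4][c:8](-c2ccccc2)[o:2][c:7]1=O>>COC(OC)[N-:5][N+:4]#[C:8]c1ccccc1.O=[C:7]=[O:2]`: which bonds have to be made, and which have to be broken?

As drawn, from left to right, this step is a loss of carbon dioxide from a 1,3,4-oxadiazol-2(3H)-one to a nitrile imine.

What do you have on the left? You have a five-membered ring, and you can walk round it from the labels: N5 to N4, N4 to C8, C8 to O2, O2 to C7, and C7 back to N5. What does each ring atom carry? C7 carries a carbonyl oxygen outside the ring. C8 carries the phenyl group. N5 carries the dimethoxymethyl group, a single carbon with two methoxy groups and one hydrogen. N4 carries nothing beyond its two ring neighbours, and O2 is the ring oxygen, bonded to C8 and C7.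

Now, what has to break? C8-O2 breaks, and N5-C7 breaks. Both are ring bonds, and you lose the ring with them. What has to be made? Here the drawing gives you a plain answer: no pair of atoms that stood apart in the reactant ends up bonded. The remaining changes lie between atoms that are already neighbours.

Take the small product. C7-O2 rises to a double bond, and C7 now bears two doubly bonded oxygens, O2 and the former carbonyl oxygen. That is your carbon dioxide.

And the large product? It is an open chain. C8-N4 rises to a triple bond, and C8 bears the phenyl group on its other side. N4 bears a formal positive charge. N5 bears a formal negative charge and the dimethoxymethyl group.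

In this class one molecule passes through the saddle point; level, geometries and harmonic frequencies: B3LYP-D3(BJ)/def2-SVP; an ideal gas, 298.15 K, 1 atm; barriers count from the reactant at its lowest located minimum. From electronic to Gibbs free energy a barrier adds three changes: zero-point energy, thermal enthalpy, and entropy times minus the temperature. In electronic energy 52.1 kcal/mol, in free energy 47.7 kcal/mol: this reaction's correction comes to -4.4 kcal/mol. By itself the entropy term is -2.0 kcal/mol: on one molecule's way to the saddle point, translation and nearly all rotation stay as they were. Over 83 counted reactions of the class: a median of -5.0 kcal/mol, -5.7 kcal/mol to -4.2 kcal/mol for four in five; here it lies inside that range. For a further reaction of the class: its electronic barrier less 5.0 kcal/mol, margin 0.8 kcal/mol: enough in at least four of five counted reactions. What the median correction gives here, 47.1 kcal/mol, misses the computed 47.7 kcal/mol by 0.6 kcal/mol: inside the margin.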